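`COC[N:1]=[N+:4]=[N-:9].C/[CH:5]=[CH:6]/OC(F)(F)F`

Two bonds have to be made, N1-C6 and N9-C5, and no bond is drawn as breaking outright. Take nothing on trust: check each label against the reaction as drawn, `COC[N:1]=[N+:4]=[N-:9].C/[CH:5]=[CH:6]/OC(F)(F)F>>COC[N:1]1[N:4]=[N:9][C@@H:5](C)[C@@H:6]1OC(F)(F)F`.

Start with the left side. In `COC[N:1]=[N+:4]=[N-:9]`, N1 carries the methoxymethyl chain and is double-bonded to N4, which bears the formal plus charge; N4 is double-bonded in turn to N9, which bears the formal minus charge. In `C/[CH:5]=[CH:6]/OC(F)(F)F`, C5 carries a methyl group, C6 carries the trifluoromethoxy group, and the two carbons are joined by a double bond. Now the right side, `COC[N:1]1[N:4]=[N:9][C@@H:5](C)[C@@H:6]1OC(F)(F)F`. N1 is bonded to C6, the carbon with the trifluoromethoxy group, and N9 is bonded to C5, the carbon with the methyl group. N1, N4, N9, C5 and C6 make up a ring of five atoms. N4 and N9 carry no formal charge on this side. N1-N4 drops to a single bond. C6-C5 drops to a single bond. The methyl group stays on C5, the trifluoromethoxy group stays on C6, and the methoxymethyl chain stays on N1.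

As drawn, from left to right, this step is a 1,3-dipolar cycloaddition of an azide to an alkene.

The drawings stop there, and anything further has to be tested against numbers whose terms are spelled out. The setting, unless another is named: electronic energy, B3LYP-D3(BJ)/def2-SVP, the gas phase, with a barrier measured from the complex of the two partners. For the bonds, the charges are IAO charges and the bond orders are of Wiberg's kind, in the IAO basis. Along the path the bonds change in one stage.

Where does the transition state lie? The transition state is reached at 42% of the stretch of the path in which the bonds change.

What do N1-C6 and N9-C5 measure at that point, and what is the energy there? Once 42% of the stretch of the path in which the bonds change lies behind, the electronic energy at B3LYP-D3(BJ)/def2-SVP in the gas phase has come to 20.1 kcal/mol above the complex of the two partners; N1-C6 measures 2.15 Å (bond order 0.31), N9-C5 measures 2.10 Å (0.38).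

How far have the two forming bonds come by then? The two forming bonds have made 34% of their change in bond order at the transition state, on average: by that measure (under 40% early, over 60% late) it is early; where it lies on the way, in per cent of the stretch, is another measure.

How high is the barrier, and what does a second calculation on the same geometry make of it? The climb comes out as a barrier that comes to 20.1 kcal/mol in electronic energy above the complex of the two partners at B3LYP-D3(BJ)/def2-SVP in the gas phase. Beside it stands a barrier that comes to 25.2 kcal/mol in electronic energy above the complex of the two partners at ωB97M-V/def2-TZVP//B3LYP-D3(BJ)/def2-SVP in the gas phase.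

Go past the saddle point and put the same demand to N1-C6 and N9-C5: what do the two measure now? Once 97% of the stretch of the path in which the bonds change lies behind, the electronic energy at B3LYP-D3(BJ)/def2-SVP in the gas phase has come to 14.4 kcal/mol below the complex of the two partners; N1-C6 measures 1.58 Å (bond order 0.92), N9-C5 measures 1.53 Å (0.95). The path goes on beyond the point at 97% of that stretch: the energy there is still 11.9 kcal/mol above the minimum at the product end of the path. The calculation gives a reaction energy that comes to -26.3 kcal/mol in electronic energy between the minima at the two ends of the path at B3LYP-D3(BJ)/def2-SVP in the gas phase.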